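The bonds to make and break in `C/[C:7](=[N:5]/O)[CH2:4][C:3](=O)[OH:2]>>C[C:7]([NH:5]O)=[CH2:4].O=[C:3]=[O:2]`: N5-H2 forms, O2-H2 breaks and C4-C3 breaks. What is called its class here: steps of two public data sets, computed anew, whose bonds form, break and change in order between the same elements and in the same pattern as this one's. The reactant `C/[C:7]([CH2:4][C:3](=O)[OH:2])=[N:5]/O` is a carboxylic acid and an oxime in one molecule, built on a chain of four carbons. C3 is the acid carbon: it carries a carbonyl oxygen, O2 with its hydrogen H2, and the methylene carbon C4. C4 bears two hydrogens and links C3 to C7. C7 is the oxime carbon: it carries a methyl group, C4, and a double bond to N5. N5 bears a hydroxyl group and no hydrogen. O2 and N5 are joined through C3, C4 and C7, a path of four bonds, and H2 starts on O2 and ends on N5. Three bonds change order, and the drawn structures show each change: C3-O2 rises to a double bond, C4-C7 rises to a double bond, and C7-N5 drops to a single bond. At the saddle point the reacting atoms N5, C7, C4, C3, O2 and H2 form a ring of six atoms. Every species as drawn is neutral, and none contains a ring. Two molecules come out. One is carbon dioxide `O=[C:3]=[O:2]`, with C3 now bearing two double bonds to oxygen. The other is `[CH2:4]=[C:7](C)[NH:5]O`: the new double bond joins C4 and C7, C4 is now a terminal methylene carbon, and N5 now bears the former H2 beside its hydroxyl group. Both barriers are electronic energies in the gas phase, counted from the minimum at the reactant end of the path, on geometries from B3LYP-D3(BJ)/def2-SVP. The barrier of this step: 45.4 kcal/mol at M06-2X/def2-TZVP; 46.0 kcal/mol at ωB97M-V/def2-TZVP; the move, +0.6 kcal/mol. That move has a median of +0.5 kcal/mol in its class (31 steps computed alike) and runs from -0.1 kcal/mol to +1.4 kcal/mol in eight of ten: this step lies inside that span. Between M06-2X/def2-TZVP and ωB97M-V/def2-TZVP the class's median move is small, +0.5 kcal/mol: on a next step of this class computed alike it is the allowance that counts: 0.9 kcal/mol around the barrier at M06-2X/def2-TZVP with the median added, as in eight of ten or more of these steps. For this step the sum is 45.9 kcal/mol and the barrier at ωB97M-V/def2-TZVP 46.0 kcal/mol: 0.1 kcal/mol apart, within the allowance; without the median added the miss is 0.6 kcal/mol; this step is itself among the 31 steps counted.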